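`C[C:1]1=[C:3](c2ccc(C#N)cc2)[N:4](C)[C:7](=[O:6])[C:5]1=O`

Let us start with what the drawing gives us, at an unhurried pace. C7 carries O6 and stands between N4 and C5. N4 bears a methyl group, and its other ring neighbour, C3, bears the cyanophenyl group. C1 bears a second methyl group and is joined to C3 by the double bond of the ring. C5 stands between C1 and C7 and carries a carbonyl oxygen of its own, so the two carbonyl groups are neighbours. The drawn ring has five members.

We write the reaction on the board: `C[C:1]1=[C:3](c2ccc(C#N)cc2)[N:4](C)[C:7](=[O:6])[C:5]1=O>>C[C:1](/[C:3](c1ccc(C#N)cc1)=[N:4]/C)=[C:5]=O.[C-:7]#[O+:6]`. The step drawn here, read from left to right, is a loss of carbon monoxide from a pyrrole-2,3-dione to an imidoylketene.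

Reading across the arrow, we see C7 and O6 stand alone as carbon monoxide, and C5 remains on C1 in the open chain. Two bonds break, N4-C7 and C7-C5, and both of them end on C7. In the drawing, N4-C3 rises to a double bond, C5-C1 rises to a double bond, C7-O6 rises to a triple bond, and C1-C3 drops to a single bond.

From these structures the forecaster reasoned that C7-C5 should be the weak link because it joins two carbonyl carbons. The forecaster thought N4-C7 would be stiffer because the nitrogen lone pair should donate into the carbonyl. It concluded that C7-C5 would stretch first and that N4-C7 would give way only behind the transition state. The forecaster reasoned that the transition state should be late because the separated fragments should lie above the closed ring in electronic energy. It expected the path to run in two distinguishable stages. The forecaster also guessed a figure for the barrier.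

Now we turn to the calculation, and we fix our conventions on the board. Here energies are given in electronic energy at B3LYP-D3(BJ)/def2-SVP in the gas phase, unless something else is named, and a barrier is counted from the minimum at the reactant end of the path. Likewise, bond orders are Wiberg bond orders in the IAO basis and charges are IAO charges.

We walk the path with our eyes on the two bonds at C7: at 25% of the stretch of the path in which the bonds change the electronic energy at B3LYP-D3(BJ)/def2-SVP in the gas phase is 31.9 kcal/mol above the minimum at the reactant end of the path, with N4-C7 at 1.64 Å (bond order 0.81), C7-C5 at 1.90 Å (0.65).

Where does the transition state lie? The transition state lies at 57% of the stretch of the path in which the bonds change. The blind forecast that the transition state would be late holds: judged by how far the bond changes have come at the transition state, 74% on average (under 40% early, over 60% late), the transition state is late; the per cent of the stretch says where it lies on the way, which is another measure.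

Do these two bonds change together or one after the other? The blind forecast that C7-C5 would change before N4-C7 along the path stays open: the calculation does not settle it. Taking the midpoints at C7, N4-C7 is half changed at 37% of the stretch of the path in which the bonds change, and C7-C5 is half changed at 42% of that stretch. The blind forecast that N4-C7 would give way only behind the transition state does not hold: that bond is already half changed before the transition state.

As for the shape of the profile, the blind forecast that the path would run in two stages does not hold: the path has a single stage.

How high is the climb? The calculation gives a barrier in electronic energy above the minimum at the reactant end of the path at ωB97M-V/def2-TZVP//B3LYP-D3(BJ)/def2-SVP in the gas phase that comes to 47.2 kcal/mol. Beside it we write a barrier in electronic energy above the minimum at the reactant end of the path at B3LYP-D3(BJ)/def2-SVP in the gas phase that comes to 50.0 kcal/mol. The blind forecast of 37.0 kcal/mol for the barrier in electronic energy above the minimum at the reactant end of the path at B3LYP-D3(BJ)/def2-SVP in the gas phase lies 13.0 kcal/mol under the calculated value.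

At C7 once more, at 98% of the stretch of the path in which the bonds change the electronic energy at B3LYP-D3(BJ)/def2-SVP in the gas phase is 45.6 kcal/mol above the minimum at the reactant end of the path, with N4-C7 at 2.50 Å (bond order 0.11), C7-C5 at 2.79 Å (0.03). The point at 98% of that stretch is not the path's end: its energy stands 4.8 kcal/mol above the minimum at the product end of the path. The step comes to a reaction energy of 40.8 kcal/mol in electronic energy between the minima at the two ends of the path at B3LYP-D3(BJ)/def2-SVP in the gas phase. With the geometries unchanged, a better level, ωB97M-V/def2-TZVP, gives this step a reaction energy of +31.5 kcal/mol.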